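Let us draw the two reactants side by side, `C[C:6]1(C)[C:4](=O)[O:3][C@H:2]1c1ccc(Br)cc1` and `C[C:6]1(C)[C:4](=O)[O:3][C@@H:2]1c1ccncc1`. Both are four-membered rings with one oxygen in the ring. Each ring holds C2, O3, C4 and C6. C4 carries the carbonyl oxygen, C6 carries two methyl groups, and C2 carries a hydrogen and an aryl ring. That aryl ring is the one change: 4-bromophenyl in one member, 4-pyridyl in the other. It sits directly on C2, at one end of the breaking C2-O3 bond. In both members C2-O3 and C6-C4 break, C6-C2 rises to a double bond, O3-C4 rises to a double bond, and carbon dioxide leaves.

What should the change on C2 do? The forecaster reasoned that C2 would take on cation-like positive character as O3 left. It reasoned that an aryl ring able to lend electron density to C2 would bring the barrier down. The forecaster judged that the 4-bromophenyl ring would stabilise that centre reasonably well through the lone pairs of bromine. It expected the 4-pyridyl ring to be a poor stabiliser of positive charge at C2 because its nitrogen would pull density from the ring. The forecaster concluded that the 4-bromophenyl member would have the lower barrier by a definite gap.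

Barriers are counted from the reactant at its lowest located minimum; unless something else is named they are given in electronic energy, in the gas phase, at ωB97M-V/def2-TZVP//B3LYP-D3(BJ)/def2-SVP. On the ordering of the two barriers, the blind forecast that the 4-bromophenyl member would have the lower barrier holds: the barrier in electronic energy above the reactant at its lowest located minimum at ωB97M-V/def2-TZVP//B3LYP-D3(BJ)/def2-SVP in the gas phase for the 4-bromophenyl member, 44.1 kcal/mol, is lower than that for the 4-pyridyl member, 45.7 kcal/mol. Set side by side in the calculation, the barrier in electronic energy above the reactant at its lowest located minimum at ωB97M-V/def2-TZVP//B3LYP-D3(BJ)/def2-SVP in the gas phase of the 4-bromophenyl member lies 1.6 kcal/mol below that of the 4-pyridyl member. The blind forecast of 2.5 kcal/mol for the gap by which the 4-bromophenyl member would lie below the other, both barriers taken in electronic energy above the reactant at its lowest located minimum at ωB97M-V/def2-TZVP//B3LYP-D3(BJ)/def2-SVP in the gas phase, came out 0.9 kcal/mol too large, which counts as a hit.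

Now we turn to each transition state. The bond orders are of Wiberg's kind, in the IAO basis and the charges are IAO charges, at B3LYP-D3(BJ)/def2-SVP. We take the two breaking bonds in one view, C2-O3 on the carbon that carries the aryl ring, then C6-C4. At the transition state of the 4-bromophenyl member, C6-C4 is less advanced than C2-O3, and C2-O3 is further along than C6-C4 at the transition state of the 4-pyridyl member. Placing the two structures beside each other, the two members are about the same in the share of its change in bond order that C6-C4 has made, the share of its change in bond order that C2-O3 has made, the charge on C6, the charge on C2, the charge on O3 and the charge on C4, all at the transition state. As for the place of the saddle point on the path, the transition state is central in both members.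

The step ends in `CC(C)=Cc1ccc(Br)cc1` or `CC(C)=Cc1ccncc1` with carbon dioxide, and here the reaction energy in electronic energy between the separate, relaxed molecules of the two sides at ωB97M-V/def2-TZVP//B3LYP-D3(BJ)/def2-SVP in the gas phase for the 4-pyridyl member, -9.4 kcal/mol, and that for the 4-bromophenyl member, -8.9 kcal/mol, are about the same. Finally, for the level that supplied the geometries, the barrier in electronic energy above the reactant at its lowest located minimum at B3LYP-D3(BJ)/def2-SVP in the gas phase for the 4-pyridyl member, 39.3 kcal/mol, is higher than that for the 4-bromophenyl member, 37.0 kcal/mol.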